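I start where the forecaster started. It had the drawn structures and the list of bonds that change. It had no number from the calculation. So I look at the same thing: `C/[C:3](=[N:2]/[NH:1]N)[CH:9](C)C>>C[CH2:9]C.C[C-:3]=[N+:2]=[N:1]N`.

I read the drawing first. C3 carries a methyl group and the isopropyl carbon C9. C3 is double-bonded to N2. N2 is bonded to N1, and N1 carries H1 and an amino group. On the other side I see two fragments. One is propane, `C[CH2:9]C`. The other is `C[C-:3]=[N+:2]=[N:1]N`, with a formal minus charge on C3 and a formal plus charge on N2. I commit to the bookkeeping. C9-H1 forms. C9-C3 breaks. N1-H1 breaks. N1-N2 rises to a double bond in the drawn product.

Now the forecast. The forecaster pictured one concerted event. It thought H1 would pass from N1 to C9. It reasoned that the electrons of C9-C3 would stay on C3. It argued that the lone pair on N1 would push through N1-N2. The forecaster thought a cyclic array of H1, N1, N2, C3 and C9 would be needed. It judged that array to be uncomfortably small. It thought C9-C3 would be a strong, unactivated single bond. The forecaster expected the second fragment to be a high-energy species. It reasoned that the step should be endothermic. It argued that this should push the transition state toward the product side. The forecaster expected a late transition state. It expected C9-C3 to be stretched at that point. It thought N1-H1 should be elongated and unbroken, since the hydrogen transfer should lag behind the heavy-atom cleavage. The forecaster guessed a figure for the barrier and for each of those two lengths.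

I turn to the calculation. The level is ωB97M-V/def2-TZVP//B3LYP-D3(BJ)/def2-SVP in the gas phase and the energies are given in electronic energy, unless something else is named; a barrier is counted from the minimum at the reactant end of the path. The path has a single stage.

How high is the climb? The calculation gives an 85.3 kcal/mol barrier in electronic energy above the minimum at the reactant end of the path at ωB97M-V/def2-TZVP//B3LYP-D3(BJ)/def2-SVP in the gas phase. The blind forecast of 53.0 kcal/mol for the barrier in electronic energy above the minimum at the reactant end of the path at ωB97M-V/def2-TZVP//B3LYP-D3(BJ)/def2-SVP in the gas phase came out 32.3 kcal/mol too low. The whole step comes with a 45.6 kcal/mol reaction energy in electronic energy between the minima at the two ends of the path at ωB97M-V/def2-TZVP//B3LYP-D3(BJ)/def2-SVP in the gas phase.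

Now the carbon-carbon bond. The optimised structures give C9-C3 at 1.53 Å at the reactant end of the path and C9-C3 at 2.37 Å at the transition state. The forecast of 2.15 Å for C9-C3 came out 0.22 Å too short.

I move to the bond that gives up the hydrogen. The path runs from N1-H1 at 1.02 Å at the reactant end of the path to N1-H1 at 1.32 Å at the transition state. The forecast of 1.35 Å for N1-H1 came out 0.03 Å too long, which counts as a hit.

The new bond to hydrogen remains. Its path has C9-H1 at 1.33 Å, and next comes C9-H1 at 1.10 Å at the product end of the path.

I leave the lengths and turn to the electrons. The bond orders are of Wiberg's kind, in the IAO basis and the charges are IAO charges, at B3LYP-D3(BJ)/def2-SVP. The computed picture has C9-H1 with a bond order of 0.50 at the transition state, C9-C3 with a bond order of 0.32 and N1-H1 with a bond order of 0.42. The bond between the two nitrogens stands as N1-N2 with a bond order of 1.19.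

I check the charges in pairs. The carbon at the receiving end has -0.12 e on C9 at the reactant end of the path and -0.22 e on C9 at the transition state. The travelling atom has 0.23 e on H1 at the reactant end of the path and 0.18 e on H1 at the transition state.

Last comes the position along the path. C9-H1 has covered 52% of the way to its product bond order. C9-C3 has covered 68% of the way to its product bond order. N1-H1 has covered 53% of the way to its product bond order. The three forming and breaking bonds have made 58% of their change in bond order on average. The blind forecast that the transition state would be late does not hold: the transition state is central.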